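`O=[N:6][CH2:3]C[CH:5]=[O:4]>>O=[N:6][O:4][CH:5]1C[CH2:3]1`

The open chain carries a nitroso group at one end and an aldehyde group at the other, with two methylene carbons between them. The product is a nitrite ester of a three-membered carbon ring. Two bonds form, C3-C5 and N6-O4, and one bond, C3-N6, breaks, while the carbonyl bond C5-O4 drops to a single bond.

In the order reactant end of the path, transition state, product end, the bonds that change have these Wiberg orders (IAO basis, at B3LYP-D3(BJ)/def2-SVP): C3-C5 0.01, 0.47, 0.97; N6-O4 0.00, 0.37, 1.06; C3-N6 0.99, 0.32, 0.01; C5-O4 1.95, 1.37, 0.94.

C3-N6 ties the nitroso nitrogen to its methylene carbon, and N6-O4 joins that nitrogen to the former carbonyl oxygen. In the calculation, among the bonds that form or break the one furthest along at the transition state is C3-N6, which breaks, at 68% of its change in bond order; the one least far along is N6-O4, which forms, at 35%.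

C3-C5 is the bond that closes the carbon ring between the methylene carbon and the aldehyde carbon. The transition state has a single imaginary frequency of 375i cm-1; of the stretching of the three forming and breaking bonds in that mode C3-C5 makes up the largest share, 73%.

In e, and once more in the order reactant end of the path, transition state, product end, the labelled atoms bear these IAO charges, at B3LYP-D3(BJ)/def2-SVP: C3 -0.17, -0.28, -0.27; N6 0.08, 0.21, 0.25; O4 -0.35, -0.44, -0.25; C5 0.27, 0.18, 0.05.

C3 is the methylene carbon next to the nitroso group in the chain and a ring carbon in the product. At this carbon, the largest shift toward negative charge among the labelled atoms on the way to the transition state is C3's: 0.11 e.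

N6 is the nitrogen of the nitroso group, doubly bonded to its own oxygen on both sides of the drawing. The computed charges show that on the way to the transition state N6 has become more positive by 0.13 e: the largest such shift among the labelled atoms.

Added up over the changing bonds that end at one atom, the Wiberg orders at the reactant end of the path, at the transition state and at the product end come to: C3 (C3-C5 and C3-N6): 1.00, 0.79, 0.98, lowest at the transition state; N6 (N6-O4 and C3-N6): 0.99, 0.69, 1.07, lowest at the transition state.

The four reacting atoms C3, C5, O4 and N6 make up the ring at the saddle point, and the calculation gives a barrier of 57.2 kcal/mol in electronic energy above the minimum at the reactant end of the path at ωB97M-V/def2-TZVP//B3LYP-D3(BJ)/def2-SVP in the gas phase.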